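Which bonds have to be made and broken between the labelled atoms of `CC(C)(C)Oc1ccc[c:8](-[c:2]2[n:7][o:5][c:4](=O)[o:1]2)c1>>CC(C)(C)Oc1ccc[c:8]([N:7]=[C:2]=[O:1])c1.O=[C:4]=[O:5]`?

As drawn, from left to right, this step is a loss of carbon dioxide from a dioxazolone to an isocyanate (the Lossen type).

One bond has to be made, C8-N7, and three have to be broken: C8-C2, N7-O5 and C4-O1. The reactant `CC(C)(C)Oc1ccc[c:8](-[c:2]2[n:7][o:5][c:4](=O)[o:1]2)c1` holds a five-membered ring of C2, N7, O5, C4 and O1. C4 is the carbonyl carbon of that ring: besides O5 and O1 it bears an exocyclic oxygen, drawn with a double bond, and this oxygen stays on C4 on both sides of the reaction. C2 is the other carbon of the ring, and it bears N7, O1 and the benzene ring through C8. N7 has C2 and O5 as its neighbours and carries no hydrogen. C8 is a carbon of the benzene ring. That ring carries one further substituent, a tert-butoxy group, meta to C8, and both ring positions next to C8 carry hydrogen.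

As C8-C2 breaks and C8-N7 forms, the benzene ring changes its point of attachment from carbon to nitrogen. N7-O5 and C4-O1 both break, which cuts the five-membered ring into two fragments: one holds C2, N7 and O1, the other C4, O5 and the exocyclic oxygen. C2-O1 rises to a double bond, and O5-C4 rises to a double bond. The new molecules are `CC(C)(C)Oc1ccc[c:8]([N:7]=[C:2]=[O:1])c1`, in which C8 bears N7 and the chain of N7, C2 and O1 carries two cumulated double bonds, and `O=[C:4]=[O:5]`, in which C4 bears O5 and the exocyclic oxygen through double bonds.

In this class one molecule passes through the saddle point; level, geometries and harmonic frequencies: B3LYP-D3(BJ)/def2-SVP, gas phase; both barriers count from the reactant at its lowest located minimum. Added here is the change in zero-point energy, the energy that a molecule's vibrations keep even at absolute zero. In electronic energy 41.9 kcal/mol, with zero-point energy 38.6 kcal/mol: this reaction's correction comes to -3.3 kcal/mol. In the 233 reactions counted for this class the median correction is -3.2 kcal/mol, four in five from -3.3 kcal/mol to -3.0 kcal/mol. A margin of 0.2 kcal/mol around the electronic barrier less 3.2 kcal/mol took in at least four in five of these reactions: keep it for a further reaction. Here: 38.7 kcal/mol with the median correction, 38.6 kcal/mol by the calculation: 0.1 kcal/mol apart, inside the margin.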